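We begin at the reactant end of the path, with the two molecules as the drawing gives them. Here is the step on the board: `COc1ccc([C:2]#[N+:5][CH2-:3])cc1.FC(F)C[C:8]#[CH:1]>>COc1ccc([C:2]2=[N:5][CH2:3][C:8](CC(F)F)=[CH:1]2)cc1`. The step drawn here, read from left to right, is a 1,3-dipolar cycloaddition of a nitrile ylide to an alkyne.

Let us read the left side slowly. In the nitrile ylide a para-methoxyphenyl ring carries C2, and C2 is joined by a triple bond to N5, which bears a formal positive charge. N5 is joined in turn to C3, a methylene end with a formal negative charge. So the chain C2, N5, C3 has a carbon at each end, and these two carbons are the atoms to keep in mind. The alkyne is a terminal one: C1 carries the hydrogen, and C8 carries the difluoroethyl chain.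

Now the right side. The product as drawn holds a five-membered ring with one nitrogen in it. Reading across the arrow, two bonds form, C2-C1 and C3-C8. C2 bears the aryl ring and sits next to C1, which keeps its hydrogen. C3 keeps its two hydrogens and sits next to C8, which keeps the difluoroethyl chain. N5 and C3 carry no formal charge on the right. C1-C8 and C2-N5 are each drawn triple on the left and double on the right.

Our conventions for what comes next: the level is B3LYP-D3(BJ)/def2-SVP in the gas phase and the energies are given in electronic energy, unless something else is named; a barrier is counted from the complex of the two partners. The bond orders are of Wiberg's kind, in the IAO basis and the charges are IAO charges.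

We fix our eyes on two pairs of carbons, C2 with C1 and C3 with C8. At 1% of the stretch of the path in which the bonds change the electronic energy at B3LYP-D3(BJ)/def2-SVP in the gas phase is 7.6 kcal/mol above the complex of the two partners, with C2-C1 at 2.69 Å (bond order 0.07), C3-C8 at 2.91 Å (0.06).

Where does the transition state lie? The transition state comes at 29% of the stretch of the path in which the bonds change. How high does it stand? The calculation finds a barrier of 10.1 kcal/mol in electronic energy above the complex of the two partners at B3LYP-D3(BJ)/def2-SVP in the gas phase. Beside it stands a barrier of 11.8 kcal/mol in electronic energy above the complex of the two partners at ωB97M-V/def2-TZVP//B3LYP-D3(BJ)/def2-SVP in the gas phase.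

How far have the bond changes come there? Judged by how far the bond changes have come at the transition state, 19% on average (under 40% early, over 60% late), the transition state is early; the per cent of the stretch says where it lies on the way, which is another measure. Along the path the bonds change in one stage.

We follow the path on and look again at C2-C1 and C3-C8. At 75% of the stretch of the path in which the bonds change the electronic energy at B3LYP-D3(BJ)/def2-SVP in the gas phase is 27.6 kcal/mol below the complex of the two partners, with C2-C1 at 1.99 Å (bond order 0.79), C3-C8 at 1.80 Å (0.84). At 75% of that stretch the path is not yet at its end: the energy there lies 61.4 kcal/mol above the minimum at the product end of the path. The calculation gives a reaction energy in electronic energy between the minima at the two ends of the path at B3LYP-D3(BJ)/def2-SVP in the gas phase that comes to -89.0 kcal/mol.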